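The acetoxy member is drawn as `C[N:3]=[N+:8]=[N-:2].CC(=O)O[CH:6]=[CH2:9]>>CC(=O)O[C@H:6]1[N:3](C)[N:8]=[N:2][CH2:9]1`, the dimethylcarbamoyl member as `C[N:3]=[N+:8]=[N-:2].CN(C)C(=O)[CH:6]=[CH2:9]>>CN(C)C(=O)[C@@H:6]1[N:3](C)[N:8]=[N:2][CH2:9]1`. The two reactions shown share their class: either one, taken from left to right as drawn, is a 1,3-dipolar cycloaddition of an azide to an alkene.

In both reactions the left-hand side holds the same azide, a chain of three nitrogen atoms N3, N8 and N2 with a methyl group on N3, and beside it an alkene with the double bond C6-C9, in which C9 is a methylene end. The right-hand side of each is one molecule, with a ring of five atoms running N3, N8, N2, C9, C6. Two bonds form, the same two in both members: N3-C6 and N2-C9. N3-N8 drops to a single bond, and C6-C9 drops to a single bond. The formal charges on N8 and N2 are gone on the right-hand side. The one group that is changed stands on C6. In the acetoxy member C6 carries an acetoxy group, bound through its single-bonded oxygen atom; in the dimethylcarbamoyl member C6 carries a dimethylcarbamoyl group, bound through its carbonyl carbon atom. On the left-hand side of each reaction this group sits on an alkene carbon, directly on an atom whose bonds change. On the right-hand side it sits on the ring at C6, again on such an atom, the carbon that holds the new bond N3-C6.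

The same structures, those optimised in the gas phase, are used in both media; only the medium changes; the reaction energies stay electronic and at B3LYP-D3(BJ)/def2-SVP; lower means more negative or less positive, and a lower member is named only where the two differ by more than 1.0 kcal/mol; both reaction energies are defined alike: the difference between the separate, relaxed molecules of the two sides, with the left-hand side subtracted. In the gas phase, -32.3 kcal/mol is computed as the reaction energy of the acetoxy member, -28.2 kcal/mol as that of the dimethylcarbamoyl member, so that the acetoxy member lies 4.1 kcal/mol lower. The acetoxy member's reaction energy in a conductor-like polarizable continuum model of acetonitrile amounts to -33.3 kcal/mol, the dimethylcarbamoyl member's to -28.3 kcal/mol; the acetoxy member's reaction energy is the lower of the two, by 5.0 kcal/mol. The difference, the dimethylcarbamoyl member's reaction energy less the acetoxy member's, is itself a reaction energy: that of a formal exchange, the dimethylcarbamoyl member's reaction run forwards and the acetoxy member's run backwards. The shifts from the gas phase to the conductor-like model of acetonitrile are -1.0 kcal/mol (the acetoxy member) and -0.1 kcal/mol (the dimethylcarbamoyl member); the difference between the two changes by 0.9 kcal/mol, from +4.1 kcal/mol to +5.0 kcal/mol. For this class the count runs over 837 pairs, which draw on 758 reactions: one reaction energy shifts by 1.0 kcal/mol and a pair's difference by 0.5 kcal/mol (median sizes); in eight pairs out of ten the difference changes by 1.3 kcal/mol at most; of 574 pairs with a lower member in the gas phase, that member is still the lower in the conductor-like model of acetonitrile in 505, the other one in 8, and the call is too close in 61; the pairs counted for the class include this pair. For one more pair from the class, no correction is applied: the difference in the gas phase is taken over in the conductor-like model of acetonitrile, and eight times out of ten that misses by 1.3 kcal/mol or less; the ranking is kept in 505 of 574 ranked pairs; one reaction energy alone shifts by 1.0 kcal/mol in the median, at least double the 0.5 kcal/mol of a difference; the counts compare one setting with the other and give no verdict on the continuum model. Held against that rule, this pair's difference changes by 0.9 kcal/mol, within the rule's 1.3 kcal/mol; in the gas phase as in the conductor-like model of acetonitrile, the lower reaction energy belongs to the acetoxy member.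

How often such an estimate holds was counted on some computed cases of the class; for further cases it may hold less often.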